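`C[CH2:9][OH:7].FC(F)(F)[C:5](C1CC1)=[O:2]`

The alcohol carbon C9 bears a methyl group, the oxygen O7, the hydrogen H9 and a second hydrogen, and O7 carries H7. In the partner, the carbonyl carbon C5 is double-bonded to O2 and bears a trifluoromethyl group and a cyclopropyl group. The reaction as drawn is `C[CH2:9][OH:7].FC(F)(F)[C:5](C1CC1)=[O:2]>>C[CH:9]=[O:7].FC(F)(F)[C@H:5](C1CC1)[OH:2]`. H9 moves from C9 to C5, and H7 moves from O7 to O2. Thus H9-C9 and O7-H7 break, while H9-C5 and H7-O2 form. In the drawn products, C9-O7 rises to a double bond and C5-O2 drops to a single bond. The step drawn here, read from left to right, is an uncatalysed transfer of two hydrogens from an alcohol to a carbonyl group.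

How high is the saddle point between these two sides? And what number does that height take in each kind of energy? As a starting convention, energies are given in electronic energy at ωB97M-V/def2-TZVP//B3LYP-D3(BJ)/def2-SVP in the gas phase and a barrier is counted from the separated molecules, unless something else is named. The calculation places the saddle point at a barrier of 26.4 kcal/mol above the separated molecules, in electronic energy at ωB97M-V/def2-TZVP//B3LYP-D3(BJ)/def2-SVP in the gas phase.

Zero-point energy is the vibrational energy that a molecule retains even at absolute zero. Including this term, the step has a barrier of 23.4 kcal/mol above the separated molecules, in electronic energy with zero-point energy at ωB97M-V/def2-TZVP//B3LYP-D3(BJ)/def2-SVP in the gas phase. For the same saddle point, at B3LYP-D3(BJ)/def2-SVP in the gas phase, electronic energy with zero-point energy in place of electronic energy lowers the barrier, counted from the separated molecules, by 3.0 kcal/mol.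

Enthalpy comes next, and the step then stands at a barrier of 22.6 kcal/mol above the separated molecules, in enthalpy at ωB97M-V/def2-TZVP//B3LYP-D3(BJ)/def2-SVP in the gas phase. Here too the shift can be stated directly: at B3LYP-D3(BJ)/def2-SVP in the gas phase, enthalpy in place of electronic energy lowers the barrier, counted from the separated molecules, by 3.8 kcal/mol.

The next quantity is free energy, where the computed value is a barrier of 36.3 kcal/mol above the separated molecules, in free energy (harmonic, 1 atm) at ωB97M-V/def2-TZVP//B3LYP-D3(BJ)/def2-SVP in the gas phase. The matching shift reads as follows in the sentence about this saddle point: at B3LYP-D3(BJ)/def2-SVP in the gas phase, free energy (harmonic, 1 atm) in place of electronic energy raises the barrier, counted from the separated molecules, by 9.9 kcal/mol. The treatment of the low modes is a further choice, and it gives a barrier of 36.6 kcal/mol above the separated molecules, in free energy (low modes after Grimme, 1 atm) at ωB97M-V/def2-TZVP//B3LYP-D3(BJ)/def2-SVP in the gas phase.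

The standard state remains as the final choice. With the harmonic treatment, the step has a barrier of 34.4 kcal/mol above the separated molecules, in free energy (harmonic, 1 M) at ωB97M-V/def2-TZVP//B3LYP-D3(BJ)/def2-SVP in the gas phase. With the low modes treated after Grimme, the same change of standard state gives a barrier of 34.7 kcal/mol above the separated molecules, in free energy (low modes after Grimme, 1 M) at ωB97M-V/def2-TZVP//B3LYP-D3(BJ)/def2-SVP in the gas phase.

Where does the step lead? The step has a reaction energy that comes to -5.4 kcal/mol between the minima at the two ends of the path, in electronic energy at ωB97M-V/def2-TZVP//B3LYP-D3(BJ)/def2-SVP in the gas phase. It also has a reaction energy that comes to -4.2 kcal/mol between the minima at the two ends of the path, in electronic energy at B3LYP-D3(BJ)/def2-SVP in the gas phase.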